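At the reactant end of the path I have two small partners, each with its bonds exactly as drawn. The step on the page is `[CH:6]#[N+:3][CH2-:8].c1ccc([C:2]#[CH:7])nc1>>c1ccc([C:2]2=[CH:7][CH:6]=[N:3][CH2:8]2)nc1`. As drawn, from left to right, this step is a 1,3-dipolar cycloaddition of a nitrile ylide to an alkyne.

Reading the labels, the ylide is a chain of three atoms. C6 carries one hydrogen and holds the triple bond, N3 in the middle carries the formal positive charge, and C8 is a methylene end with the formal negative charge. The alkyne has its hydrogen on the terminal carbon C7, and C2 bears the pyridine ring, joined through the ring carbon next to the ring nitrogen. Two bonds form: C6-C7 and C8-C2. The drawing pairs the ends one way, with C6 going to the terminal C7 and C8 going to the pyridine-bearing C2. C2, C7, C6, N3 and C8 then make up a five-membered ring, so the open chain and the alkyne become one cycle. No hydrogen moves in the drawing, and no bond is marked to break. C7-C2 is drawn triple in the alkyne and double in the ring, and C6-N3 likewise goes from triple in the ylide to double in the ring. The new ring as drawn carries no formal charge on any atom. The pyridine ring itself is drawn the same on both sides.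

The drawings leave open how high the climb is and where its top lies along the path. Now to the numbers. Unless the sentence names something else, read every energy as electronic energy at B3LYP-D3(BJ)/def2-SVP in the gas phase and every barrier as measured from the complex of the two partners. Bond orders are Wiberg bond orders in the IAO basis.

How high is the climb for this pair? The calculation gives a 10.2 kcal/mol barrier at B3LYP-D3(BJ)/def2-SVP in the gas phase, in electronic energy, above the complex of the two partners. Beside it stands an 11.1 kcal/mol barrier at ωB97M-V/def2-TZVP//B3LYP-D3(BJ)/def2-SVP in the gas phase, in electronic energy, above the complex of the two partners.

Where does the transition state lie? The transition state comes at 26% of the stretch of the path in which the bonds change. For the atoms that matter, C6 and C7 on one side and C8 and C2 on the other, the point at 26% of the stretch of the path in which the bonds change has an electronic energy at B3LYP-D3(BJ)/def2-SVP in the gas phase of 10.2 kcal/mol above the complex of the two partners, with 2.37 Å for C6-C7 (bond order 0.25), 2.53 Å for C8-C2 (0.17).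

How far have the forming bonds come at the transition state? At the transition state the two forming bonds stand, on average, at 19% of their change in bond order; under 40% counts as early and over 60% as late, so it is early; the per cent of the stretch measures something else, the place on the way. Along the path the bonds change in one stage.

Then, for the same pairs of atoms, C6 with C7 and C8 with C2, the point at 77% of the stretch of the path in which the bonds change has an electronic energy at B3LYP-D3(BJ)/def2-SVP in the gas phase of 40.9 kcal/mol below the complex of the two partners, with 1.73 Å for C6-C7 (bond order 0.93), 1.95 Å for C8-C2 (0.78).

From the point at 77% of that stretch the energy has 49.4 kcal/mol yet to fall to the minimum at the product end of the path. The step as drawn has a reaction energy of -90.3 kcal/mol at B3LYP-D3(BJ)/def2-SVP in the gas phase, in electronic energy, between the minima at the two ends of the path.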